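Question: for the hydrogen shift `N#C[c:6]1[n:4][cH:1][cH:7][nH:3]1>>N#C[C:6]1=[N:4][CH2:1][C-:7]=[NH+:3]1`, how high is the barrier at the level of the geometries, and how does the number move when other levels are put on those geometries?

Two bonds carry the step as drawn: C1-H7 forms and C7-H7 breaks. H7 starts on C7, the ring carbon next to N3, and ends on the neighbouring ring carbon C1, which is bonded to N4. The reactant `N#C[c:6]1[n:4][cH:1][cH:7][nH:3]1` is a five-membered ring with a cyano group on C6, the carbon that stands between N3 and N4. In the product `N#C[C:6]1=[N:4][CH2:1][C-:7]=[NH+:3]1` C1 carries two hydrogens, C7 carries none and is drawn with a negative formal charge, and N3 is drawn with a positive one. C1 and C7 are directly bonded, so at the saddle point the reacting atoms C1, C7 and H7 form a ring of three atoms.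

How high does the molecule have to climb for this shift? To fix the convention, what follows is electronic energy at B3LYP-D3(BJ)/def2-SVP in the gas phase wherever nothing else is named, with each barrier counted from the minimum at the reactant end of the path. At the level of the geometries themselves the calculation gives a barrier of 69.6 kcal/mol in electronic energy above the minimum at the reactant end of the path at B3LYP-D3(BJ)/def2-SVP in the gas phase. Where does the path end? For the product minimum the calculation gives a reaction energy of 55.4 kcal/mol in electronic energy between the minima at the two ends of the path at B3LYP-D3(BJ)/def2-SVP in the gas phase.

What remains of the barrier when the dispersion term is taken out of the same functional? The calculation gives a barrier of 69.7 kcal/mol in electronic energy above the minimum at the reactant end of the path at B3LYP/def2-SVP//B3LYP-D3(BJ)/def2-SVP in the gas phase. In the calculation, at B3LYP-D3(BJ)/def2-SVP, in electronic energy, the D3(BJ) dispersion term moves the barrier, counted from the minimum at the reactant end of the path, by 0.0 kcal/mol, which counts as about the same.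

Next comes another functional with another basis set. The calculation gives a barrier of 67.6 kcal/mol in electronic energy above the minimum at the reactant end of the path at M06-2X/def2-TZVP//B3LYP-D3(BJ)/def2-SVP in the gas phase, beside a reaction energy of 54.5 kcal/mol in electronic energy between the minima at the two ends of the path at M06-2X/def2-TZVP//B3LYP-D3(BJ)/def2-SVP in the gas phase. According to the calculation, going from B3LYP-D3(BJ)/def2-SVP to M06-2X/def2-TZVP//B3LYP-D3(BJ)/def2-SVP, in electronic energy in the gas phase, lowers the barrier, counted from the minimum at the reactant end of the path, by 2.0 kcal/mol.

The third functional uses that same basis set. Here the calculation gives a barrier of 65.5 kcal/mol in electronic energy above the minimum at the reactant end of the path at ωB97M-V/def2-TZVP//B3LYP-D3(BJ)/def2-SVP in the gas phase, beside a reaction energy of 51.5 kcal/mol in electronic energy between the minima at the two ends of the path at ωB97M-V/def2-TZVP//B3LYP-D3(BJ)/def2-SVP in the gas phase. According to the calculation, going from B3LYP-D3(BJ)/def2-SVP to ωB97M-V/def2-TZVP//B3LYP-D3(BJ)/def2-SVP, in electronic energy in the gas phase, lowers the barrier, counted from the minimum at the reactant end of the path, by 4.2 kcal/mol.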